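A: Start from the reactant as drawn, `[H]/N=[C:4]([O:3]N)\[C:5](N)=[CH:9]/N`. C4 is an imine carbon that carries the oxygen O3, and O3 in turn bears an amino group. C4 is bonded to C5, which has an amino group of its own. C5 is double-bonded to C9, a carbon with one hydrogen and another amino group.

B: And the product?

A: `N=[C:4]=[C:5](N)[CH:9](N)[O:3]N`. The aminooxy group now sits on C9. C4 is doubly bonded on both sides, to its nitrogen and to C5.

B: So as bookkeeping: C9-O3 forms and C4-O3 breaks. C5-C9 drops to a single bond and C4-C5 rises to a double bond. The reacting atoms O3, C4, C5 and C9 close a ring of four atoms at the transition state.

A: A forecaster who saw only the structures expected the oxygen to detach from C4 and only then to swing over to C9. It reasoned that such a shift across three carbons is disfavoured as a tight single event. The forecaster thought that the nitrogen lone pairs would support a cation-like carbon skeleton while the oxygen leaves.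

B: Hence its guess on the shape of the path?

A: Yes. The forecaster pictured a separate closing phase behind the transition state, so it expected two stages. It also judged the aminooxy group a poor leaving group and expected the product to lie uphill, so the transition state should come late. For the barrier, the forecaster weighed the cost of a carbon-oxygen bond against the help expected from the lone pairs.

B: Then let us walk the path. What are the conventions?

A: For the energies, what follows is electronic energy at B3LYP-D3(BJ)/def2-SVP in the gas phase wherever nothing else is named, with each barrier counted from the minimum at the reactant end of the path. For the bonding, the charges are IAO charges and the bond orders are of Wiberg's kind, in the IAO basis.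

B: Where do the two carbon-oxygen contacts stand in the opening part of the stretch?

A: The calculation gives this much: at 25% of the stretch of the path in which the bonds change the electronic energy at B3LYP-D3(BJ)/def2-SVP in the gas phase is 55.5 kcal/mol above the minimum at the reactant end of the path, with C9-O3 at 2.11 Å (bond order 0.20), C4-O3 at 1.46 Å (0.85).

B: Next I want to see both contacts on the product side of the top. But where is the top?

A: According to the calculation, the transition state comes at 55% of the stretch of the path in which the bonds change. On its character, the blind forecast that the transition state would be late does not hold: judged by how far the bond changes have come, the transition state is central.

B: And beyond it?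

A: There, at 76% of the stretch of the path in which the bonds change the electronic energy at B3LYP-D3(BJ)/def2-SVP in the gas phase is 52.5 kcal/mol above the minimum at the reactant end of the path, with C9-O3 at 1.57 Å (bond order 0.74), C4-O3 at 2.00 Å (0.18).

B: Does either bond take the lead?

A: The calculation finds that C9-O3 is half changed at 47% of the stretch of the path in which the bonds change, and that C4-O3 is half changed at 57% of that stretch. On the sequence, the blind forecast that C4-O3 would change before C9-O3 along the path has the numbers leaning against it: they put C9-O3 ahead, though not by enough on every measure for a firm call.

B: And the separate closing phase?

A: On that, the forecast that the path would run in two stages does not hold: along the path the bonds change in one stage.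

B: How high is the top?

A: The calculation gives a barrier of 62.1 kcal/mol in electronic energy above the minimum at the reactant end of the path at B3LYP-D3(BJ)/def2-SVP in the gas phase. Single points on the same geometries give a barrier of 60.4 kcal/mol in electronic energy above the minimum at the reactant end of the path at ωB97M-V/def2-TZVP//B3LYP-D3(BJ)/def2-SVP in the gas phase.

B: And the height that was guessed?

A: On that point, the blind forecast of 38.0 kcal/mol for the barrier in electronic energy above the minimum at the reactant end of the path at B3LYP-D3(BJ)/def2-SVP in the gas phase came out 24.1 kcal/mol too low.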